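Read from left to right, `NC(=O)[CH:9]=[CH2:8].Fc1c(F)c(F)c([C:1](=[O:5])[O:7][OH:2])c(F)c1F>>NC(=O)[C@H:9]1[CH2:8][O:2]1.Fc1c(F)c(F)c([C:1]([OH:5])=[O:7])c(F)c1F` places an amide group on the alkene carbon C9, joined through its carbonyl carbon, while the other alkene carbon, C8, is a methylene end. In the peracid, O2 carries H2 and is bonded to O7. O7 is bonded to C1, and C1 carries the doubly bonded O5 and a pentafluorophenyl ring, with fluorine on all five free ring positions. As drawn, from left to right, this step is an epoxidation of an alkene by a peracid (the Prilezhaev reaction). Three bonds form: C8-O2 and C9-O2 close the epoxide ring, and H2-O5 is a new bond. Two bonds break, O2-H2 and O2-O7. In the same step, C8-C9 drops to a single bond, C1-O5 drops to a single bond, and O7-C1 rises to a double bond, which leaves a carboxylic acid on the ring.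

How high does this saddle point stand above the two molecules on the left? How much does that number move when the structures stay fixed and only the method for the energy changes? And where does the step lead?

An energy needs a convention: barriers are counted from the separated molecules; unless something else is named they are given in electronic energy, in the gas phase, at ωB97M-V/def2-TZVP//B3LYP-D3(BJ)/def2-SVP. On this basis the calculation arrives at a barrier of 23.0 kcal/mol in electronic energy above the separated molecules at ωB97M-V/def2-TZVP//B3LYP-D3(BJ)/def2-SVP in the gas phase. The same saddle point carries other numbers beside this one. Keeping the structures of the saddle point and of the minima on both sides as B3LYP-D3(BJ)/def2-SVP gave them, the barrier in electronic energy above the separated molecules in the gas phase is 11.3 kcal/mol at B3LYP-D3(BJ)/def2-SVP, 13.4 kcal/mol at B3LYP/6-31G(d), 12.6 kcal/mol at B3LYP-D3(BJ)/def2-TZVP and 23.0 kcal/mol at ωB97M-V/def2-TZVP. Two shifts are read against the method that supplied the geometries. Going from B3LYP-D3(BJ)/def2-SVP to B3LYP/6-31G(d)//B3LYP-D3(BJ)/def2-SVP, in electronic energy in the gas phase, raises the barrier, counted from the separated molecules, by 2.1 kcal/mol. In the same way, going from B3LYP-D3(BJ)/def2-SVP to B3LYP-D3(BJ)/def2-TZVP//B3LYP-D3(BJ)/def2-SVP, in electronic energy in the gas phase, raises the barrier, counted from the separated molecules, by 1.3 kcal/mol.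

The remaining question concerns the end of the path. The step has a reaction energy in electronic energy between the minima at the two ends of the path at B3LYP-D3(BJ)/def2-SVP in the gas phase that comes to -55.7 kcal/mol. It also has a reaction energy in electronic energy between the minima at the two ends of the path at ωB97M-V/def2-TZVP//B3LYP-D3(BJ)/def2-SVP in the gas phase that comes to -55.8 kcal/mol.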